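`O=[N+]([O-])c1cccc(-[c:1]2[n:7][n:8][cH:2][n:11][n:6]2)c1.CO[C:10]#[CH:9]>>CO[C:10]1=[CH:9][C@@H:2]2[N:8]=[N:7][C@@:1]1(c1cccc([N+](=O)[O-])c1)[N:6]=[N:11]2`

`Br[c:1]1[n:7][n:8][cH:2][n:11][n:6]1.CO[C:10]#[CH:9]>>CO[C:10]1=[CH:9][C@@H:2]2[N:8]=[N:7][C@@:1]1(Br)[N:6]=[N:11]2`

The two reactions shown share their class: either one, taken from left to right as drawn, is a Diels-Alder reaction of an azine with an alkyne.

One change separates the two reactions: the 3-nitrophenyl member carries a 3-nitrophenyl group on C1, the bromo member a bromine atom. The left-hand side of each has a six-membered ring, running C1, N7, N8, C2, N11, N6, with a hydrogen on C2, plus the alkyne, where C10 carries the methoxy group and C9 a hydrogen. The right-hand side of each is one bicyclic molecule: C1 and C2 are the bridgeheads, joined by three two-atom bridges, N7-N8, N6-N11 and C10-C9.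

The new bonds are the same in both members: C1-C10 forms and C2-C9 forms. No bond between the labelled atoms is lost. C1-N6, C1-N7, N11-C2 and N8-C2 are ring bonds on the left and drop to single bonds on the right. N6-N11 and N7-N8 rise to double bonds. C10-C9 is a triple bond on the left and a double bond on the right.

On both sides the changed group is attached to C1, an atom whose bonds change; on the right, C1 is a bridgehead with C10 and its methoxy group next to it. The bromine is bonded directly to C1. In the 3-nitrophenyl member a phenyl ring carbon is bonded to C1, and the nitro group stands on the meta carbon of that phenyl ring, away from the atoms whose bonds change.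

Reaction energies are ranked with their signs, the more negative being the lower, and not ranked at 1.0 kcal/mol or less apart; a reaction energy is, for both members, the difference between the separate, relaxed molecules of the two sides, left-hand side subtracted from right-hand side; gas phase and electronic energy are common to the four reaction energies; the four numbers rest on the structures optimised at B3LYP-D3(BJ)/def2-SVP.

The 3-nitrophenyl member's reaction energy at B3LYP-D3(BJ)/def2-SVP amounts to -44.7 kcal/mol, the bromo member's to -46.9 kcal/mol: the bromo member is lower in reaction energy by 2.2 kcal/mol.

Taken at B3LYP-D3(BJ)/def2-TZVP, the reaction energy is -40.4 kcal/mol in the 3-nitrophenyl member's case and -42.1 kcal/mol in the bromo member's; the bromo member's reaction energy is the lower of the two, by 1.7 kcal/mol.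

The difference, the bromo member's reaction energy less the 3-nitrophenyl member's, is what a formal exchange would cost or give: the bromo member's reaction forwards together with the 3-nitrophenyl member's backwards.

Putting B3LYP-D3(BJ)/def2-TZVP in place of B3LYP-D3(BJ)/def2-SVP shifts the 3-nitrophenyl member's reaction energy by +4.3 kcal/mol and the bromo member's by +4.8 kcal/mol; with its sign, the difference is -2.2 kcal/mol before and -1.7 kcal/mol after the change, 0.5 kcal/mol apart.

For 100 counted pairs from 84 reactions of the class, this change of level shifts a reaction energy by 4.9 kcal/mol and the difference within a pair by 0.6 kcal/mol, median sizes; in eight pairs out of ten the difference changes by at most 1.0 kcal/mol; of 82 pairs with a lower member at B3LYP-D3(BJ)/def2-SVP, that member is still the lower at B3LYP-D3(BJ)/def2-TZVP in 77, the other one in none, and the call is too close in 5; the pairs counted for the class include this pair.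

For a pair of the class that was not counted, carry the difference at B3LYP-D3(BJ)/def2-SVP over unchanged; eight times out of ten the difference at B3LYP-D3(BJ)/def2-TZVP lies within 1.0 kcal/mol of that; the ranking is kept in 77 of 82 ranked pairs; single reaction energies are shifted at least twice as much, 4.9 kcal/mol against 0.6 kcal/mol in the median; the 1.0 kcal/mol reflects how the differences scatter, not how accurate either level is.

Carried over unchanged, this pair's difference would be off by 0.5 kcal/mol, within the 1.0 kcal/mol allowed; the bromo member stays the lower member, at B3LYP-D3(BJ)/def2-SVP and at B3LYP-D3(BJ)/def2-TZVP.

How often such an estimate holds was counted on some computed cases of the class; for further cases it may hold less often.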